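`C[N:8]=[N+:6]=[N-:3].CC(=O)O[CH:4]=[C:7](C)C>>CC(=O)O[C@H:4]1[N:3]=[N:6][N:8](C)[C:7]1(C)C`

`C[N:8]=[N+:6]=[N-:3].C[C:7](C)=[CH:4]C=O>>C[N:8]1[N:6]=[N:3][C@H:4](C=O)[C:7]1(C)C`

Each of the two reactions drawn here, read from left to right, is a 1,3-dipolar cycloaddition of an azide to an alkene.

Same in both reactions: the azide is methyl azide, a chain of three nitrogens, N8, N6 and N3, with the methyl group on N8. Also the same: the alkene has its double bond at C7-C4, C7 carries two methyl groups, and C4 carries one hydrogen. Two bonds form in each reaction, N8-C7 and N3-C4, so the two end nitrogens of the azide are joined to the two alkene carbons. C7-C4 drops to a single bond, and so does N8-N6. In the drawing, no connection between atoms breaks.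

The one group that changes stands on C4, which is itself a reacting atom, one end of the new N3-C4 bond. In the acetoxy member, C4 is bonded to the oxygen of an acetate ester. In the formyl member, C4 is bonded directly to the carbon of an aldehyde group.

Each product has a five-membered ring of N3, N6, N8, C7 and C4, with N6-N3 drawn double. The methyl group stays on N8, both methyl groups stay on C7, and C4 is a stereocentre bearing hydrogen and the acetoxy or formyl group.

The numbers compared are electronic energies at B3LYP-D3(BJ)/def2-SVP; at 1.0 kcal/mol or less a gap counts as too close to call; both media use one set of geometries, optimised in the gas phase; either member's barrier starts from the separated molecules.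

The barriers in the gas phase are 16.3 kcal/mol for the acetoxy member and 12.2 kcal/mol for the formyl member; the formyl member's is the lower by 4.1 kcal/mol.

In a conductor-like polarizable continuum model of acetonitrile, the acetoxy member has a barrier of 16.9 kcal/mol and the formyl member one of 13.2 kcal/mol; between the two lies a gap of 3.7 kcal/mol, the formyl member being the lower.

The barriers move by +0.6 kcal/mol for the acetoxy member and by +1.0 kcal/mol for the formyl member between the gas phase and the conductor-like model of acetonitrile; the gap between the two, counted as the formyl member's barrier less the acetoxy member's, changes from -4.1 kcal/mol to -3.7 kcal/mol, by 0.4 kcal/mol.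

Among 490 counted pairs that 505 reactions of the class form, barriers move by 1.4 kcal/mol in the median, gaps by 0.5 kcal/mol, each taken without its sign; in eight of ten pairs the gap moves by 1.1 kcal/mol at most; the order that is called in the gas phase, in 278 pairs, stands in the conductor-like model of acetonitrile in 228, is turned round in none and is too close to call in 50; the count takes in this pair too.

When a further pair of the class is taken up, carry the gap over from the gas phase to the conductor-like model of acetonitrile unchanged and allow 1.1 kcal/mol, which covers eight cases of ten; against a gap's 0.5 kcal/mol, a barrier's own median move is 1.4 kcal/mol: twice as much or more; these numbers are on the change of medium alone, not on how true the continuum model is.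

Here the gap moves by 0.4 kcal/mol, which is within the allowance of 1.1 kcal/mol; the order of the two holds, with the formyl member the lower in the gas phase as in the conductor-like model of acetonitrile.

How often such an estimate holds was counted on some computed cases of the class; for further cases it may hold less often.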